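Trust the drawing for the atoms and for nothing else. Begin at the reactant end of the path, where the two molecules stand as drawn and every bond is the one in the left-hand structures: `Fc1ccc([C:3]#[N+:9][CH2-:8])cc1.C[C:7]#[C:5]c1ncco1>>C[C:7]1=[C:5](c2ncco2)[CH2:8][N:9]=[C:3]1c1ccc(F)cc1`. The step drawn here, read from left to right, is a 1,3-dipolar cycloaddition of a nitrile ylide to an alkyne.

Read the left side with care. In `[CH2-:8][N+:9]#[C:3]c1ccc(F)cc1`, C3 carries the benzene ring with its fluorine and is triply bonded to N9; N9 bears a formal positive charge and is singly bonded to C8, a methylene end with a formal negative charge. In `C[C:7]#[C:5]c1ncco1`, C7 carries a methyl group, C5 carries the five-membered ring of oxygen, nitrogen and three carbons, and C7-C5 is drawn as a triple bond.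

Now the right side, `C[C:7]1=[C:5](c2ncco2)[CH2:8][N:9]=[C:3]1c1ccc(F)cc1`. Two bonds form: C3-C7 and C8-C5. C7-C5 is drawn as a double bond there, and so is C3-N9. The chain of atoms closes through C3, N9, C8, C5 and C7. The new ring of the drawn molecule has five members. A drawing settles which atoms end up joined. It is silent on heights and distances, and those need checking.

Two conventions apply from here on. The level is B3LYP-D3(BJ)/def2-SVP in the gas phase and the energies are given in electronic energy, unless something else is named; a barrier is counted from the complex of the two partners. As for the bonds, the bond orders are of Wiberg's kind, in the IAO basis.

How far apart do C3 and C7 stand on the computed path, and how far apart C8 and C5? In the calculation, 1% into the stretch of the path in which the bonds change, the electronic energy at B3LYP-D3(BJ)/def2-SVP in the gas phase stands at 8.4 kcal/mol above the complex of the two partners; C3-C7 is 2.76 Å long (bond order 0.06), C8-C5 is 2.87 Å long (0.05).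

Where does the transition state lie? On the computed path, the transition state lies at 29% of the stretch of the path in which the bonds change.

How high does it stand? The calculation gives a 10.9 kcal/mol barrier in electronic energy above the complex of the two partners at B3LYP-D3(BJ)/def2-SVP in the gas phase. Right beside it stands an 11.7 kcal/mol barrier in electronic energy above the complex of the two partners at ωB97M-V/def2-TZVP//B3LYP-D3(BJ)/def2-SVP in the gas phase.

How much of the bond change has happened by then? The two forming bonds have made 18% of their change in bond order at the transition state, on average: by that measure (under 40% early, over 60% late) it is early; where it lies on the way, in per cent of the stretch, is another measure. The path has a single stage.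

Now take the same atoms again, C8 and C5, then C3 and C7. How close have they come by the next point worth testing? Along the same path, 74% into the stretch of the path in which the bonds change, the electronic energy at B3LYP-D3(BJ)/def2-SVP in the gas phase stands at 25.3 kcal/mol below the complex of the two partners; C3-C7 is 2.05 Å long (bond order 0.76), C8-C5 is 1.71 Å long (0.87).

The point at 74% of that stretch is not the path's end: its energy stands 60.9 kcal/mol above the minimum at the product end of the path. For this step the calculation finds a reaction energy in electronic energy between the minima at the two ends of the path at B3LYP-D3(BJ)/def2-SVP in the gas phase that comes to -86.2 kcal/mol.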